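What can the drawing alone be trusted to tell? Take the groups in `CC(=O)/[CH:2]=[S+:5]/[O-:1].C[C:9]#[C:6]Br>>CC(=O)[C@H:2]1[S:5][O:1][C:6](Br)=[C:9]1C`. C2 carries one hydrogen and a carbonyl group that ends in a methyl group, and it is double-bonded to S5. S5 bears the positive charge and holds O1, which bears the negative one. On the alkyne, C9 carries a methyl group and C6 a bromine atom.

Which bonds have to change? Reading the two sides, C2-C9 forms and O1-C6 forms. C2-S5 drops to a single bond. C9-C6 is drawn triple on the left and double on the right. As drawn, from left to right, this step is a 1,3-dipolar cycloaddition of a sulfine (a thiocarbonyl oxide) to an alkyne. This sulfine has two forms, and this step starts from the one with the larger group on carbon across from the oxygen; its barrier and reaction energy count from that form alone.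

At the saddle point the reacting atoms form a ring of five atoms. This transition state is s-trans: the non-reacting carbonyl group on C2 has its oxygen on the side of its bond to C2 away from the double bond C2-S5. That saddle point and the minima on both sides were optimised at B3LYP-D3(BJ)/def2-SVP. The levels ωB97M-V/def2-TZVP and ωB97X-D/def2-TZVP are single points on those geometries.

A drawing holds no energy, and a barrier belongs to the level that produced it. What, then, has to be asked? How far does the barrier of this step differ from level to level? Do the two other levels differ from the reference by the same amount? And what happens to the reaction energy?

What follows is electronic energy at B3LYP-D3(BJ)/def2-SVP in the gas phase, with each barrier counted from the separated molecules, wherever nothing else is named. What does going to ωB97M-V/def2-TZVP do to the barrier? With B3LYP-D3(BJ)/def2-SVP as the reference, ωB97M-V/def2-TZVP//B3LYP-D3(BJ)/def2-SVP gives a barrier, counted from the separated molecules, that is 10.1 kcal/mol higher, in electronic energy in the gas phase. And going to ωB97X-D/def2-TZVP? With B3LYP-D3(BJ)/def2-SVP as the reference, ωB97X-D/def2-TZVP//B3LYP-D3(BJ)/def2-SVP gives a barrier, counted from the separated molecules, that is 12.8 kcal/mol higher, in electronic energy in the gas phase.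

A shift is a difference, and a careful reader also wants the heights themselves. How high is the barrier at each level? Keeping the structures of the saddle point and of the minima on both sides as B3LYP-D3(BJ)/def2-SVP gave them, the barrier in electronic energy above the separated molecules in the gas phase is 13.4 kcal/mol at B3LYP-D3(BJ)/def2-SVP, 23.5 kcal/mol at ωB97M-V/def2-TZVP and 26.2 kcal/mol at ωB97X-D/def2-TZVP.

One thing remains to be checked, the end of the path. How much energy separates `CC(=O)[C@H]1SOC(Br)=C1C` from `CC(=O)/C=[S+]/[O-]` and `CC#CBr`? The calculation assigns the step a reaction energy of -65.6 kcal/mol between the separate, relaxed molecules of the two sides, in electronic energy at B3LYP-D3(BJ)/def2-SVP in the gas phase. Next stands a reaction energy of -56.1 kcal/mol between the separate, relaxed molecules of the two sides, in electronic energy at ωB97M-V/def2-TZVP//B3LYP-D3(BJ)/def2-SVP in the gas phase. The remaining entry is a reaction energy of -52.9 kcal/mol between the separate, relaxed molecules of the two sides, in electronic energy at ωB97X-D/def2-TZVP//B3LYP-D3(BJ)/def2-SVP in the gas phase.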